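The case pairs a three-atom component, `[CH:8]#[N+:7][CH2-:1]`, with a substituted alkene, `CS(=O)(=O)[C:2](C)=[CH2:5]`. In the first, the central nitrogen N7 carries a formal positive charge and is drawn with a triple bond to the methine carbon C8, while the methylene carbon C1 on its other side carries the formal negative charge. Neither terminus bears anything but hydrogen. The alkene is unsymmetrical. C2 holds both a methyl group and a methylsulfonyl group, and C5 is an unsubstituted methylene end. The product, `CS(=O)(=O)[C@:2]1(C)[CH2:1][N:7]=[CH:8][CH2:5]1`, is a five-membered ring in which C2 has become a quaternary stereocentre next to C1, and N7 is drawn with a double bond to C8.

Comparing the two sides of the equation shows what has to happen. C8-C5 forms, joining the methine terminus to the unsubstituted alkene carbon. C1-C2 forms, joining the methylene terminus to the carbon that carries the two substituents. C5-C2 drops to a single bond. The drawings leave several matters open. Does the ring close over an intermediate or in a single passage? Where in the course of the bond changes does the energy maximum lie, and how high is it? How long are the two new bonds at that stage, and how much bond order has each acquired?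

Two conventions are needed for what comes next: bond orders are Wiberg bond orders in the IAO basis and charges are IAO charges, and the level is B3LYP-D3(BJ)/def2-SVP in the gas phase and the energies are given in electronic energy, unless something else is named; a barrier is counted from the complex of the two partners. As to the form of the profile, the path runs in one stage.

The place to look on the ascending side is the pair of contacts between the termini of the three-atom component and the two alkene carbons. In the calculation, 25% into the stretch of the path in which the bonds change, the electronic energy at B3LYP-D3(BJ)/def2-SVP in the gas phase stands at 3.9 kcal/mol above the complex of the two partners; C8-C5 is 2.36 Å long (bond order 0.25), C1-C2 is 2.69 Å long (0.14). The location of the saddle point is the next question, and here the transition state comes at 29% of the stretch of the path in which the bonds change; judged by how far the bond changes have come, the transition state is early. The optimised saddle point corresponds to a barrier of 3.9 kcal/mol in electronic energy above the complex of the two partners at B3LYP-D3(BJ)/def2-SVP in the gas phase. A single-point treatment on the same geometry yields a barrier of 5.6 kcal/mol in electronic energy above the complex of the two partners at ωB97M-V/def2-TZVP//B3LYP-D3(BJ)/def2-SVP in the gas phase.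

Beyond the maximum, the same two distances remain the quantities of interest, now with attention to their bond orders and to the sign of the energy relative to the starting complex. For each new bond the computed bond orders mark a midpoint of its change: C8-C5 is half changed at 45% of the stretch of the path in which the bonds change, and C1-C2 is half changed at 56% of that stretch. What the calculation shows about the two bonds is contained in these values, and this discussion draws nothing further from them. A point lying between the two positions shows the state of the closing ring there: 50% into the stretch of the path in which the bonds change, the electronic energy at B3LYP-D3(BJ)/def2-SVP in the gas phase stands at 2.4 kcal/mol below the complex of the two partners; C8-C5 is 2.01 Å long (bond order 0.60), C1-C2 is 2.44 Å long (0.41).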